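Start with what the drawing shows. The reactant `CN(C)[C:3]1=[CH:6][CH:8]=[CH:7]C[CH2:1]1` is a six-membered carbon ring with a dimethylamino group on C3. C3 is double-bonded to C6, C6 is joined to C8, and C8 is double-bonded to C7. On the other side of C3 sits C1, a saturated ring carbon that carries H1. One further saturated carbon links C1 to C7 and takes no part.

In the product `CN(C)[C:3]1=[CH:1]C[CH2:7][CH:8]=[CH:6]1` the hydrogen has changed places. The H1-C1 bond breaks and the H1-C7 bond forms. The double bonds move along with it: C1-C3 rises to a double bond, C3-C6 drops to a single bond, C6-C8 rises to a double bond, and C8-C7 drops to a single bond. The dimethylamino group stays on C3 throughout, and the whole labelled change is `CN(C)[C:3]1=[CH:6][CH:8]=[CH:7]C[CH2:1]1>>CN(C)[C:3]1=[CH:1]C[CH2:7][CH:8]=[CH:6]1`.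

How high is the climb for this hydrogen move? And how many different numbers can honestly be called its barrier?

A convention is needed before any energy: the level is ωB97M-V/def2-TZVP//B3LYP-D3(BJ)/def2-SVP in the gas phase and the energies are given in electronic energy, unless something else is named; a barrier is counted from the reactant at its lowest located minimum. For the hydrogen shift the calculation finds a 46.5 kcal/mol barrier in electronic energy above the reactant at its lowest located minimum at ωB97M-V/def2-TZVP//B3LYP-D3(BJ)/def2-SVP in the gas phase.

That is the bare electronic number, and the kind of energy can be changed step by step. Zero-point energy is the vibrational energy that a molecule keeps even in its lowest vibrational state. With it included, the saddle point stands at a 42.9 kcal/mol barrier in electronic energy with zero-point energy above the reactant at its lowest located minimum at ωB97M-V/def2-TZVP//B3LYP-D3(BJ)/def2-SVP in the gas phase. The next kind is a 42.7 kcal/mol barrier in enthalpy above the reactant at its lowest located minimum at ωB97M-V/def2-TZVP//B3LYP-D3(BJ)/def2-SVP in the gas phase. Then comes a 42.9 kcal/mol barrier in free energy (harmonic, 1 atm) above the reactant at its lowest located minimum at ωB97M-V/def2-TZVP//B3LYP-D3(BJ)/def2-SVP in the gas phase. What does the handling of the low modes do to this figure? Treated that way, the computed value is a 43.0 kcal/mol barrier in free energy (low modes after Grimme, 1 atm) above the reactant at its lowest located minimum at ωB97M-V/def2-TZVP//B3LYP-D3(BJ)/def2-SVP in the gas phase. What does the standard state do? With the other standard state the result is a 43.0 kcal/mol barrier in free energy (low modes after Grimme, 1 M) above the reactant at its lowest located minimum at ωB97M-V/def2-TZVP//B3LYP-D3(BJ)/def2-SVP in the gas phase. As a shift on the geometry's own level, going from electronic energy to free energy (low modes after Grimme, 1 atm) at B3LYP-D3(BJ)/def2-SVP in the gas phase lowers the barrier, counted from the reactant at its lowest located minimum, by 3.4 kcal/mol.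

Now the kind of energy is kept and the method is changed. What does each method make of the same saddle point? Side by side, on the geometries optimised at B3LYP-D3(BJ)/def2-SVP, the saddle point's and those of the minima on both sides, the barrier in electronic energy above the reactant at its lowest located minimum in the gas phase comes to 44.7 kcal/mol at B3LYP-D3(BJ)/def2-SVP, 45.8 kcal/mol at B3LYP-D3(BJ)/def2-TZVP, 46.8 kcal/mol at M06-2X/def2-TZVP, 47.1 kcal/mol at ωB97X-D/def2-TZVP and 46.5 kcal/mol at ωB97M-V/def2-TZVP. Seen as shifts, going from B3LYP-D3(BJ)/def2-SVP to B3LYP-D3(BJ)/def2-TZVP//B3LYP-D3(BJ)/def2-SVP, in electronic energy in the gas phase, raises the barrier, counted from the reactant at its lowest located minimum, by 1.2 kcal/mol. With another functional, going from B3LYP-D3(BJ)/def2-SVP to M06-2X/def2-TZVP//B3LYP-D3(BJ)/def2-SVP, in electronic energy in the gas phase, raises the barrier, counted from the reactant at its lowest located minimum, by 2.2 kcal/mol. Finally, going from B3LYP-D3(BJ)/def2-SVP to ωB97X-D/def2-TZVP//B3LYP-D3(BJ)/def2-SVP, in electronic energy in the gas phase, raises the barrier, counted from the reactant at its lowest located minimum, by 2.4 kcal/mol.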